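Look first at what sits on the reacting atoms in `Cc1c(C)c2c(c(C)c1O)CC[C@](C)(COc1ccc(C[CH:8]Cl)cc1)O2.N#C[CH:2]=[CH2:7]>>Cc1c(C)c2c(c(C)c1O)CC[C@](C)(COc1ccc(C[C@H:8](Cl)[CH2:7][CH:2]C#N)cc1)O2`. C8 carries a chlorine, a hydrogen and a methylene group that links it to a benzene ring. C2 carries the cyano group, and C7 is the unsubstituted methylene end of the acrylonitrile. The unpaired electron is drawn on C8 in the substrate and on C2 in the product. One bond forms, C8-C7, and C7-C2 becomes a single bond. The change drawn is an attack of a carbon radical on an alkene that carries an acceptor group.

One would expect the lone pairs of chlorine to help the radical at C8 modestly and the benzene ring to give no help across the methylene group. The forecaster reasoned that the cyano group should lower the acceptor orbital of the alkene and assist the attack at C7 somewhat. The forecaster reasoned that a sigma bond gained for a pi bond should make the step release energy and should give an early transition state. Acrylonitrile might lie against the rings of this large substrate, and that attraction could be partly lost at the transition state. The chlorine should also slightly reduce the nucleophilicity of the radical. The forecaster concluded that these last two effects would raise the barrier. The forecaster expected the activated alkene and the energy released to favour a slightly long forming bond.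

The alkene in the computation finds C7-C2 of length 1.33 Å at the reactant end of the path. The computed saddle point shows C8-C7 at 2.29 Å at the saddle point, next to C7-C2 at 1.35 Å in the transition structure. The forecast of 2.28 Å for C8-C7 turned out 0.01 Å too short.

How high is the climb? On the energies, values are gas-phase electronic energy, counted from the two partners' complex. The structures and energies were produced by OrbMol v2 (a neural network potential). The addition faces a barrier of 4.2 kcal/mol. The blind guess of 8.5 kcal/mol for the barrier ended up 4.3 kcal/mol too high. A single arrangement and conformer of the partners was followed, and a lower one is not ruled out.

The product has a C8-C7 distance of 1.52 Å at the product end of the path, beside C7-C2 of length 1.49 Å at the product end. The step closes with a -30.8 kcal/mol reaction energy between the path's two minima. The potential imitates ωB97M-V with def2-TZVPD.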